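What can be read off the drawings before any energy is known? The amino member is `C/[CH:1]=[C:7](O)\[C:6](N)=[C:8](\C)O` and the hydrogen member is `C/[C:8](O)=[CH:6]/[C:7](O)=[CH:1]\C`. In each, C1 and C8 are the two ends of a chain of four carbon atoms, C1, C7, C6 and C8. C1 carries a methyl group and a hydrogen atom, C8 a methyl group and a hydroxyl group, C7 a hydroxyl group. The new bond C8-C1 forms and gives a four-membered carbon ring, as in `C/[CH:1]=[C:7](O)\[C:6](N)=[C:8](\C)O>>C[CH:1]1[C:7](O)=[C:6](N)[C:8]1(C)O`. The one position that varies is C6. It takes no part in the new bond itself, but it is bonded directly to C8, one of the two atoms that do.

What would one make of that from the structures alone? The forecaster reasoned that the amino group donates into the open conjugated chain and so stabilizes the reactant. It expected this conjugation to be largely lost when the chain twists toward the ring. The amino closure should then have the greater reaction energy, and its barrier would go up with it. The forecaster also thought that a group on C6 would press on the neighbouring C8 as that atom becomes tetrahedral. It expected the hydrogen member to have the lower barrier, by a small gap.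

An energy is needed now, and its convention has to be known: unless something else is named, an energy here is an electronic energy at ωB97M-V/def2-TZVP on geometries from B3LYP-D3(BJ)/def2-SVP in the gas phase, and a barrier is counted from the minimum at the reactant end of the path. On which member comes out below the other, the blind forecast that the hydrogen member would have the lower barrier does not hold: the barrier in electronic energy above the minimum at the reactant end of the path at ωB97M-V/def2-TZVP//B3LYP-D3(BJ)/def2-SVP in the gas phase for the amino member, 47.8 kcal/mol, is lower than that for the hydrogen member, 53.7 kcal/mol. The difference between the two is stated directly: the barrier in electronic energy above the minimum at the reactant end of the path at ωB97M-V/def2-TZVP//B3LYP-D3(BJ)/def2-SVP in the gas phase of the amino member lies 5.9 kcal/mol below that of the hydrogen member. As to its size, the blind forecast of 3.0 kcal/mol for the gap by which the hydrogen member would lie below the other, both barriers taken in electronic energy above the minimum at the reactant end of the path at ωB97M-V/def2-TZVP//B3LYP-D3(BJ)/def2-SVP in the gas phase, came out 8.9 kcal/mol too large.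

Where does each step end? In the calculation, the reaction energy in electronic energy between the minima at the two ends of the path at ωB97M-V/def2-TZVP//B3LYP-D3(BJ)/def2-SVP in the gas phase for the hydrogen member, 11.3 kcal/mol, is higher than that for the amino member, 6.1 kcal/mol. At this level, the forecast that the amino closure would have the greater reaction energy does not hold.

How far has the new bond come at each saddle point? That question needs a definition: the bond orders are of Wiberg's kind, in the IAO basis, at B3LYP-D3(BJ)/def2-SVP. For the bond that closes the ring, the share of its change in bond order that C8-C1 has made at the transition state of the hydrogen member, 48%, and that at the transition state of the amino member, 48%, are about the same. On the place of the saddle point along the path, the transition state is central in both members.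

What remains to be asked is how the barriers look at the level of the geometries themselves. The amino member has a barrier of 45.5 kcal/mol in electronic energy above the minimum at the reactant end of the path at B3LYP-D3(BJ)/def2-SVP in the gas phase for the amino member. The hydrogen member shows a barrier of 52.0 kcal/mol in electronic energy above the minimum at the reactant end of the path at B3LYP-D3(BJ)/def2-SVP in the gas phase for the hydrogen member.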